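On seeing `O=CO` and `ON1CN1` side by side, the forecaster pictured a single cyclic arrangement in which all the changing bonds would be partly made or partly broken. The structures as drawn set the frame. In the reaction `O[CH:2]=[O:5].N1[N:6]([OH:9])[CH2:3]1>>O[CH:2]([OH:5])[CH2:3]N[N:6]=[O:9]` the three-membered ring of the second reactant holds C3 between two nitrogen atoms, and N6 bears the hydroxyl group whose oxygen is O9 and whose hydrogen is H9. Between reactants and product, C2-C3 forms and O5-H9 forms, while C3-N6 breaks and O9-H9 breaks. The six atoms O5, C2, C3, N6, O9 and H9 make up the ring of the transition state, and the product `[O:9]=[N:6]N[CH2:3][CH:2](O)[OH:5]` is one molecule, open-chain, with two hydroxyl groups on C2.

The forecaster reasoned that the ring carbon would become able to attack the acid's carbon only as its bond to nitrogen stretches, so that much reorganisation of the heavy atoms should already be present at the saddle point. It thought that moving a hydrogen between two oxygen atoms should cost little. The forecaster expected the hydrogen to sit roughly between the two oxygens and somewhat closer to O9, because it assumed that the nitrogen-oxygen double bond would still be undeveloped. The barrier was expected to be high, since the forecaster judged the two carbons to be poorly matched partners, and it expected the opening of the small ring to keep the height from being extreme. With every bond thought to be part made or part broken, the forecaster concluded that the transition state would be central.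

The geometry comes next. The calculation gives 2.26 Å for C2-C3 and 1.10 Å for O5-H9 and 1.86 Å for C3-N6 and 1.35 Å for O9-H9 at the transition state. For the electronic description a convention is needed: the charges are IAO charges and the bond orders are of Wiberg's kind, in the IAO basis, at B3LYP-D3(BJ)/def2-SVP on the data set's geometries. On the hydrogen's two bonds the calculation gives this much: O5-H9 has made 66% of its change in bond order at the transition state, and O9-H9 has made 64% of its change in bond order. On the two bonds of C3: C2-C3 has made 37% of its change in bond order, and C3-N6 has made 49% of its change in bond order. The calculation also gives a bond order of 1.38 for N6-O9 and a bond order of 1.32 for C2-O5. Over the whole ring, on average the four forming and breaking bonds stand at 54% of their change in bond order, and the calculation gives a synchronicity of 0.86 at the transition state.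

For the energies a convention holds as well: unless something else is named, an energy here is an electronic energy at B3LYP-D3/TZVP in the gas phase, and a barrier is counted from the separate reactants, each as the data set optimised it on its own. The energies are the RGD1 data set's own, at B3LYP-D3/TZVP; the set assigned the saddle point to this reaction with a trained classifier and reports no path followed from it at a DFT level; bond orders and charges are ours, at B3LYP-D3(BJ)/def2-SVP on the data set's geometries. The calculation gives a 41.0 kcal/mol barrier in electronic energy at B3LYP-D3/TZVP in the gas phase (above the separate reactants, each as the data set optimised it on its own). Between the two sides it gives a reaction energy of -38.0 kcal/mol in electronic energy at B3LYP-D3/TZVP in the gas phase (between the molecules of the two sides, each as the data set optimised it on its own). For the way back it gives a reverse barrier of 79.0 kcal/mol in electronic energy at B3LYP-D3/TZVP in the gas phase (above the product as the data set optimised it on its own).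

The verdicts can now be set down item by item. On the height: the blind forecast of 38.0 kcal/mol for the barrier in electronic energy at B3LYP-D3/TZVP in the gas phase (above the separate reactants, each as the data set optimised it on its own) came out 3.0 kcal/mol too low. On the bond of H9 to the acid's oxygen: the blind forecast of 1.30 Å for O5-H9 at the transition state came out 0.20 Å too long. On the bond of H9 to the hydroxyl oxygen: the forecast of 1.12 Å for O9-H9 came out 0.23 Å too short. On the character of the saddle point: the blind forecast that the transition state would be central holds: the saddle point is central. A second calculation, at the more reliable ωB97M-V/def2-TZVP//B3LYP-D3(BJ)/def2-SVP and with each molecule at its lowest located minimum, gives this step a forward barrier of 50.9 kcal/mol.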